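`CC(C)Cc1cccc[c:3]1[C:5](=O)[N:6]=[N+:2]=[N-:9]`

The left-hand molecule has a benzene ring with two groups on neighbouring ring carbons: an isobutyl group, joined to the ring through its methylene end, and an acyl azide, joined through its carbonyl carbon to the ring carbon C3. The reaction as drawn is `CC(C)Cc1cccc[c:3]1[C:5](=O)[N:6]=[N+:2]=[N-:9]>>CC(C)Cc1cccc[c:3]1[N:6]=[C:5]=O.[N:2]#[N:9]`. As drawn, from left to right, this step is a Curtius rearrangement.

The reactant is this one aryl acyl azide. Its carbonyl carbon C5 has three partners: the ring carbon C3, an oxygen and the nitrogen N6. The azide chain runs from N6 through N2 to N9. N2, in the middle, carries the formal plus charge, and the terminal N9 carries the formal minus charge. The product side has two molecules, neither with a formal charge. One is an aryl isocyanate, in which N6 is bonded to the ring at C3 and C5 stands between N6 and the oxygen. The other is dinitrogen, made up of N2 and N9.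

One new bond appears on the product side: C3-N6, which joins the ring carbon directly to the nitrogen. Two bonds are gone: C3-C5, which tied the carbonyl carbon to the ring, and N6-N2, which tied the inner nitrogen to the rest of the azide chain. C5-N6, drawn single on the left, rises to a double bond. N2-N9, drawn double on the left, is drawn triple in dinitrogen.

Both levels are run on one set of geometries, from B3LYP-D3(BJ)/def2-SVP; electronic energies in the gas phase are used throughout; each reaction energy is taken between the separate, relaxed molecules of the two sides. At B3LYP/def2-SVP this step's reaction energy is -49.1 kcal/mol; at B3LYP-D3(BJ)/def2-SVP it is -46.5 kcal/mol, a shift of +2.6 kcal/mol. Over 224 counted steps of this class, the median shift is +3.2 kcal/mol and eight of ten fall between +2.4 kcal/mol and +3.8 kcal/mol; this step is among those counted and lies inside that span. For a further step of this class, the reaction energy at B3LYP-D3(BJ)/def2-SVP is estimated as the one at B3LYP/def2-SVP plus 3.2 kcal/mol, with a margin of 0.8 kcal/mol, as far as that span reaches from the median; such a margin covers the move from one level to the other and says nothing of the error left at the second. On this step: -49.1 kcal/mol plus 3.2 kcal/mol gives -45.9 kcal/mol; the calculation at B3LYP-D3(BJ)/def2-SVP has -46.5 kcal/mol, a gap of 0.6 kcal/mol, inside the margin. With the geometries unchanged, a better level, ωB97M-V/def2-TZVP, gives this step a reaction energy of -56.0 kcal/mol.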